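In `C[C:2]1=[CH:10][C@@H:4]2[C:3](=O)[O:9][C@H:1]1[C:7](C(F)(F)F)=[C:5]2C>>C[c:2]1[cH:10][cH:4][c:5](C)[c:7](C(F)(F)F)[cH:1]1.O=[C:3]=[O:9]`, the two carbons that lose a bond to the ester group, C1 and C4, each carry one hydrogen. C1 is bonded to the ester oxygen O9 and has two carbon neighbours: C2, which bears a methyl group, and C7, which bears the trifluoromethyl group. C4 is bonded to the carbonyl carbon C3 and also has two carbon neighbours: C5, which bears a methyl group, and C10, which bears one hydrogen. The carbonyl carbon C3 and the oxygen O9 form an ester group that links C4 to C1. The reactant's two carbon-carbon double bonds are C10-C2 and C5-C7. Two bonds break in the reaction: C4-C3 breaks and C1-O9 breaks. The ester group leaves as carbon dioxide, and O9-C3 rises to a double bond in that molecule. The carbons left behind, C1, C2, C10, C4, C5 and C7, now make up a benzene ring: C4-C10, C4-C5, C2-C1 and C1-C7 gain double-bond character, and C10-C2 and C5-C7 give up part of theirs.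

A card (the numbers of one class's reactions, counted together) of this reaction's class rests on 47 reactions that we have computed ourselves; each is, as drawn, a retro-Diels-Alder loss of carbon dioxide from the bicyclic adduct of a 2-pyrone and an alkyne; all of them start from the adduct of 2-pyrone, or a 2-pyrone with one group at position 3, 4, 5 or 6, and a disubstituted alkyne; each holds 11 to 15 non-hydrogen atoms in all. The level is ωB97M-V/def2-TZVP//B3LYP-D3(BJ)/def2-SVP in the gas phase, the energies are electronic, and a barrier counts from the minimum at the reactant end of the path. The card's barriers: median 19.2 kcal/mol; eight in ten from 16.9 kcal/mol to 21.3 kcal/mol. For a member left out, the estimate by the others' median lies 1.9 kcal/mol from its calculated barrier on the mean; it comes within two kcal/mol for 68% of the members. Without this reaction in the count the card's median, its estimate, is 19.2 kcal/mol. The barrier that the calculation finds for this reaction is 20.5 kcal/mol. Among the card's barriers this one lies inside the span that holds eight of ten. At 1.3 kcal/mol too low, the estimate's miss is smaller than the card's mean error of 1.9 kcal/mol. At the saddle point, the card has C4-C3 between 1.67 Å and 1.81 Å in eight of ten reactions and estimates 1.73 Å; calculated: 1.75 Å; the card has C1-O9 between 1.88 Å and 1.96 Å in eight of ten reactions and estimates 1.93 Å; calculated: 1.93 Å.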